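Student: How high is the barrier of `Br[c:4]1o[cH:1][cH:7][cH:2]1.C1CC1[CH:5]=[O:3]>>Br[C@@:4]12O[C@@H:1]([CH:7]=[CH:2]1)[C@H:5](C1CC1)[O:3]2`, and what carries over from it to a further step of its class?

Tutor: Two bonds have to be made, C1-C5 and C4-O3. As drawn, from left to right, this step is a hetero-Diels-Alder reaction of a diene with a heterodienophile. The diene is `Br[c:4]1[cH:2][cH:7][cH:1]o1`, a five-membered ring of one oxygen and the four carbons C4, C2, C7 and C1. The ring oxygen is bonded to C4 and C1, the two ends of the diene. C4 bears the bromine, while C1, C2 and C7 each bear a hydrogen. The heterodienophile is `[O:3]=[CH:5]C1CC1`, in which C5 is double-bonded to O3 and bears a hydrogen and the cyclopropyl group. In the same step C5-O3 drops to a single bond, C1-C7 and C2-C4 each drop to a single bond, and C7-C2 rises to a double bond. At the saddle point the reacting atoms form a ring of six atoms, in the exo arrangement. New in the product, `Br[C@:4]12[CH:2]=[CH:7][C@H:1](O1)[C@H:5](C1CC1)[O:3]2`, is a six-membered ring of C1, C7, C2, C4, O3 and C5, bridged between C1 and C4 by the ring oxygen. C4 now bears the bromine and two oxygens.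

In this class two molecules meet at the saddle point; level, geometries and harmonic frequencies: B3LYP-D3(BJ)/def2-SVP; ideal gases, 298.15 K, 1 atm each; barriers count from the separated molecules. To the electronic barrier are added the changes in zero-point energy and thermal enthalpy and the entropy term, which is minus the temperature times the change in entropy. In electronic energy the barrier is 27.1 kcal/mol, in free energy 41.7 kcal/mol: this step's correction comes to +14.6 kcal/mol. Taken alone the entropy term amounts to +14.2 kcal/mol; joining two freely moving molecules into one unit at the saddle point trades translation and rotation for vibration. Among 630 steps of this class the correction runs from +14.2 kcal/mol to +15.9 kcal/mol in four cases of five, with +15.1 kcal/mol as its median; the step told here lies inside that range. With only the electronic barrier of a further step in hand: add 15.1 kcal/mol, keep 0.9 kcal/mol as margin; at least four of five counted steps lay inside. Checked on this step itself: 42.2 kcal/mol from the rule, 41.7 kcal/mol from the calculation, a distance of 0.5 kcal/mol, inside the margin.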